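`O=[C:8]=[C:1](F)F.C[Si](C)(C)C[C:2]#[C:6]C(F)(F)F`

The bonds to be made are C1-C6 and C8-C2, in the step drawn as `O=[C:8]=[C:1](F)F.C[Si](C)(C)C[C:2]#[C:6]C(F)(F)F>>C[Si](C)(C)C[C:2]1=[C:6](C(F)(F)F)[C:1](F)(F)[C:8]1=O`. As drawn, no atom leaves either partner, and every atom of the two reactants is still present in the product.

As drawn, from left to right, this step is a [2+2] cycloaddition of a ketene with an alkyne to a cyclobutenone.

In `O=[C:8]=[C:1](F)F`, C8 carries the oxygen and is doubly bonded to C1, and C1 carries both fluorines. In `C[Si](C)(C)C[C:2]#[C:6]C(F)(F)F`, C2 and C6 are joined by a triple bond. C2 carries a methylene group, which bears the trimethylsilyl group, and C6 carries the trifluoromethyl group. Neither partner holds a ring. The drawn product `C[Si](C)(C)CC1=C(C(F)(F)F)C(F)(F)C1=O` holds a four-membered ring.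

Read round that ring, the atoms run C1, C6, C2, C8, and C8 closes back onto C1. C1 and C8 come from one partner, C2 and C6 from the other. C1-C6 forms between the carbon with the two fluorines and the carbon with the trifluoromethyl group. C8-C2 forms between the carbon with the oxygen and the carbon with the methylene group. C1-C8 drops to a single bond. C2-C6 stands as a double bond in the ring.

The drawing says nothing on the height of the barrier or on the timing of the two new bonds, and for these the path itself has to be followed. Unless something else is named, barriers are counted from the complex of the two partners and given in electronic energy, in the gas phase, at B3LYP-D3(BJ)/def2-SVP. Throughout, the bond orders are of Wiberg's kind, in the IAO basis.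

The atoms to look at are the pairs C1 and C6, and C8 and C2. 2% of the way along the stretch of the path in which the bonds change, the electronic energy at B3LYP-D3(BJ)/def2-SVP in the gas phase lies 7.2 kcal/mol above the complex of the two partners; C1-C6 measures 2.83 Å (bond order 0.02), C8-C2 measures 2.38 Å (0.10).

Where does the transition state lie? The transition state lies at 18% of the stretch of the path in which the bonds change.

How high does it stand? The calculation puts it at an 11.6 kcal/mol barrier at B3LYP-D3(BJ)/def2-SVP in the gas phase, in electronic energy, above the complex of the two partners. Beside that figure stands a 14.7 kcal/mol barrier at ωB97M-V/def2-TZVP//B3LYP-D3(BJ)/def2-SVP in the gas phase, in electronic energy, above the complex of the two partners. Judged by how far the bond changes have come at the transition state, 25% on average (under 40% early, over 60% late), the transition state is early; the per cent of the stretch says where it lies on the way, which is another measure.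

Do C1-C6 and C8-C2 change together or one after the other? Along the path C1-C6 lags behind C8-C2. In figures, C8-C2 is half changed at 22% of the stretch of the path in which the bonds change, and C1-C6 is half changed at 64% of that stretch. The path has a single stage.

The same two pairs, C8 and C2 with C1 and C6, are the ones to look at again. 25% of the way along the stretch of the path in which the bonds change, the electronic energy at B3LYP-D3(BJ)/def2-SVP in the gas phase lies 10.5 kcal/mol above the complex of the two partners; C1-C6 measures 2.63 Å (bond order 0.19), C8-C2 measures 1.70 Å (0.60). The path goes on beyond the point at 25% of that stretch: the energy there is still 79.5 kcal/mol above the minimum at the product end of the path. Next comes a -69.0 kcal/mol reaction energy at B3LYP-D3(BJ)/def2-SVP in the gas phase, in electronic energy, between the minima at the two ends of the path.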